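`C[n:2]1c[cH:4][c:3](N)[cH:9]1`

Student: How does the hydrogen H4 travel from C4 to C3 in this aminopyrrole, and how high is the climb?

Start with what the drawing shows. The reactant `C[n:2]1c[cH:4][c:3](N)[cH:9]1` is a five-membered ring with one ring nitrogen, N2, which carries a methyl group. C3 bears the amino group and sits between C4 and C9. C4 carries the hydrogen H4, and C9 is bonded to N2. In the product `C[N:2]1C=[C-:4][C@H:3](N)[CH+:9]1` C3 holds both the amino group and the former H4, C4 is drawn with a negative charge and C9 with a positive charge. Two bonds change as drawn: C3-H4 forms and C4-H4 breaks. C3, C4 and H4 are the three atoms of the small ring at the transition state.

What would one expect from the structures alone? A forecaster reasoned that H4 would have to bridge C3 and C4 on its way, bound only partly to each. It thought such a bridging hydrogen would be poorly bonded, and it expected the loss of the ring's delocalization to add to the cost. The forecaster judged that the ring nitrogen's lone pair could spread the positive charge but should not make up for that cost. The forecaster therefore expected a very high barrier. It reasoned that the product should be much less stable than the reactant, so the transition state should look like the product. It also expected C4-H4 to give way before C3-H4 was well made. The forecaster pictured one passage over one transition state, and it expected no intermediate shoulder.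

Now walk along the path. Two conventions come beforehand: unless something else is named, an energy here is an electronic energy at B3LYP-D3(BJ)/def2-SVP in the gas phase, and a barrier is counted from the minimum at the reactant end of the path, and the bond orders are of Wiberg's kind, in the IAO basis.

Look at H4 while it sits between its two carbons: 49% into the stretch of the path in which the bonds change, the energy at B3LYP-D3(BJ)/def2-SVP stands at 84.0 kcal/mol; C3-H4 is 1.25 Å long (bond order 0.48), C4-H4 is 1.38 Å long (0.38). Where along this stretch is the top? At this level the transition state lies at 59% of the stretch of the path in which the bonds change. On its position: the blind forecast that the transition state would be late holds: this is a late transition state.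

Next, look at H4 beyond the top, with an eye on both carbon-hydrogen distances: 74% into the stretch of the path in which the bonds change, the energy at B3LYP-D3(BJ)/def2-SVP stands at 83.9 kcal/mol; C3-H4 is 1.15 Å long (bond order 0.71), C4-H4 is 1.68 Å long (0.14).

Do the two bonds to H4 change one after the other? The calculation finds that C4-H4 is half changed at 42% of the stretch of the path in which the bonds change, and that C3-H4 is half changed at 46% of that stretch. On the sequence: the blind forecast that C4-H4 would change before C3-H4 along the path stays open: the calculation does not settle it.

How many stages does the journey have? On that point, the forecast that the path would run in one stage holds: the path has a single stage.

Finally the height. For the climb this level of theory gives a barrier of 84.8 kcal/mol in electronic energy above the minimum at the reactant end of the path at B3LYP-D3(BJ)/def2-SVP in the gas phase, and beside it stands a barrier of 81.0 kcal/mol in electronic energy above the minimum at the reactant end of the path at ωB97M-V/def2-TZVP//B3LYP-D3(BJ)/def2-SVP in the gas phase. On the height, the blind forecast of 62.0 kcal/mol for the barrier in electronic energy above the minimum at the reactant end of the path at B3LYP-D3(BJ)/def2-SVP in the gas phase came out 22.8 kcal/mol too low.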